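We start with the ring of six reacting atoms at the saddle point of this step, `Cl[c:3]1o[cH:4][cH:9][cH:1]1.CC(=O)OC[CH:8]=[O:5]>>CC(=O)OC[C@H:8]1[C@:3]2(Cl)O[C@@H:4]([CH:9]=[CH:1]2)[O:5]1`: going round, C3, C1, C9, C4, O5, C8 and back to C3. As drawn, from left to right, this step is a hetero-Diels-Alder reaction of a diene with a heterodienophile. In the five-membered ring, C3 carries the chlorine, C4 is the other carbon bonded to the ring oxygen, and C1 and C9 lie between them. O5 is double-bonded to C8, and C8 carries the acetoxymethyl group. Two bonds form: C3-C8 and C4-O5. C8-O5 drops to a single bond, C3-C1 drops to a single bond and C9-C4 drops to a single bond, and C1-C9 rises to a double bond. The transition state is endo, with acetoxymethyl as the reference group.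

We find the saddle point and the minima on both sides by optimising at B3LYP-D3(BJ)/def2-SVP. Every other level here is a single point on those geometries. Now we have open questions on the board. How far does each of those levels stand from the geometry's own barrier, and in which direction? What barrier does each level give? And what reaction energy? Unless the sentence names something else, read every energy as electronic energy at B3LYP-D3(BJ)/def2-SVP in the gas phase and every barrier as measured from the separated molecules.

Shifts first. We take the three levels that share one functional, one basis set after another. Set against B3LYP-D3(BJ)/def2-SVP, M06-2X/6-31G(d)//B3LYP-D3(BJ)/def2-SVP moves the barrier, counted from the separated molecules, by 0.1 kcal/mol: the two values count as about the same; both barriers are in electronic energy in the gas phase. With the second basis set, set against B3LYP-D3(BJ)/def2-SVP, M06-2X/6-311+G(d,p)//B3LYP-D3(BJ)/def2-SVP raises the barrier, counted from the separated molecules, by 2.2 kcal/mol; both barriers are in electronic energy in the gas phase. With the third, set against B3LYP-D3(BJ)/def2-SVP, M06-2X/def2-TZVP//B3LYP-D3(BJ)/def2-SVP raises the barrier, counted from the separated molecules, by 4.5 kcal/mol; both barriers are in electronic energy in the gas phase. Now the other two functionals, each with the basis set of the geometry's own level. Set against B3LYP-D3(BJ)/def2-SVP, PBE0-D3(BJ)/def2-SVP//B3LYP-D3(BJ)/def2-SVP lowers the barrier, counted from the separated molecules, by 2.9 kcal/mol; both barriers are in electronic energy in the gas phase. For the remaining one, set against B3LYP-D3(BJ)/def2-SVP, ωB97X-D/def2-SVP//B3LYP-D3(BJ)/def2-SVP raises the barrier, counted from the separated molecules, by 2.4 kcal/mol; both barriers are in electronic energy in the gas phase.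

Now the barriers themselves, in the same order of levels, with the geometry's own level at the head of the column. The calculation gives a barrier of 17.8 kcal/mol in electronic energy above the separated molecules at B3LYP-D3(BJ)/def2-SVP in the gas phase. Under it on the board we write a barrier of 17.9 kcal/mol in electronic energy above the separated molecules at M06-2X/6-31G(d)//B3LYP-D3(BJ)/def2-SVP in the gas phase. The second basis set brings a barrier of 20.0 kcal/mol in electronic energy above the separated molecules at M06-2X/6-311+G(d,p)//B3LYP-D3(BJ)/def2-SVP in the gas phase. The third comes with a barrier of 22.3 kcal/mol in electronic energy above the separated molecules at M06-2X/def2-TZVP//B3LYP-D3(BJ)/def2-SVP in the gas phase. The row for the next functional holds a barrier of 14.9 kcal/mol in electronic energy above the separated molecules at PBE0-D3(BJ)/def2-SVP//B3LYP-D3(BJ)/def2-SVP in the gas phase. The last row of this column holds a barrier of 20.2 kcal/mol in electronic energy above the separated molecules at ωB97X-D/def2-SVP//B3LYP-D3(BJ)/def2-SVP in the gas phase.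

Now the reaction energies, one column over, in the same order of levels. We begin this column with a -0.2 kcal/mol reaction energy in electronic energy between the separate, relaxed molecules of the two sides at B3LYP-D3(BJ)/def2-SVP in the gas phase. Its next entry is a -7.0 kcal/mol reaction energy in electronic energy between the separate, relaxed molecules of the two sides at M06-2X/6-31G(d)//B3LYP-D3(BJ)/def2-SVP in the gas phase. Beneath that we write a -3.8 kcal/mol reaction energy in electronic energy between the separate, relaxed molecules of the two sides at M06-2X/6-311+G(d,p)//B3LYP-D3(BJ)/def2-SVP in the gas phase. Then comes a -1.4 kcal/mol reaction energy in electronic energy between the separate, relaxed molecules of the two sides at M06-2X/def2-TZVP//B3LYP-D3(BJ)/def2-SVP in the gas phase. The row for the next functional holds a -7.1 kcal/mol reaction energy in electronic energy between the separate, relaxed molecules of the two sides at PBE0-D3(BJ)/def2-SVP//B3LYP-D3(BJ)/def2-SVP in the gas phase. The column closes with a -3.4 kcal/mol reaction energy in electronic energy between the separate, relaxed molecules of the two sides at ωB97X-D/def2-SVP//B3LYP-D3(BJ)/def2-SVP in the gas phase.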